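`CC(=O)OC[C:2](COC(C)=O)=[C:3]=O.C[C:1]#[CH:8]`

You start with two bonds to make, C2-C8 and C3-C1, in this reaction: `CC(=O)OC[C:2](COC(C)=O)=[C:3]=O.C[C:1]#[CH:8]>>CC(=O)OC[C:2]1(COC(C)=O)[C:3](=O)[C:1](C)=[CH:8]1`. As drawn, from left to right, this step is a [2+2] cycloaddition of a ketene with an alkyne to a cyclobutenone.

What are the two molecules on the left? The ketene `CC(=O)OC[C:2](=[C:3]=O)COC(C)=O` has a row of three atoms at its reacting end: C2 is double-bonded to C3, and C3 is double-bonded to its oxygen. What does C2 carry? Two arms, each a methylene group joined through oxygen to an acetyl group. C3 has only C2 and that oxygen as neighbours. The alkyne `[CH:8]#[C:1]C` is the second molecule: C1 and C8 share the triple bond, C1 bears a methyl group and C8 bears a hydrogen.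

And the right-hand side? There is one molecule, `CC(=O)OCC1(COC(C)=O)C=C(C)C1=O`, and it contains a four-membered carbon ring with a ketone group and one double bond in the ring.

Which ends of the alkyne meet which ketene carbons? The new bond C2-C8 joins the ketene's arm-bearing carbon to the hydrogen-bearing end of the alkyne, and the new bond C3-C1 joins the ketene's oxygen-bearing carbon to the methyl-bearing end. What happens to the bonds between those partners? C2-C3 drops to a single bond. C1-C8, a triple bond on the left, stands as a double bond on the right. Does any pair of atoms come apart? No: each pair bonded on the left is still bonded on the right.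

In the product, C2 has four carbon neighbours: C3, C8 and the methylene carbons of its two arms. C3 keeps its oxygen as a ketone group and stands between C2 and C1.

The geometries come from B3LYP-D3(BJ)/def2-SVP and stay the same at both levels; by reaction energy is meant the difference between the separate, relaxed molecules of the two sides; the comparison is of electronic energies in the gas phase. This step's reaction energy reads -44.5 kcal/mol at B3LYP-D3(BJ)/def2-SVP and -42.1 kcal/mol at ωB97M-V/def2-TZVP: a shift of +2.4 kcal/mol. In this class, with 76 steps counted, shifts run from +0.3 kcal/mol to +3.5 kcal/mol in eight cases of ten, with a median of +2.2 kcal/mol; this step, one of those counted, lies inside that span. With a further step of this class in hand, its reaction energy at B3LYP-D3(BJ)/def2-SVP plus 2.2 kcal/mol stands for the one at ωB97M-V/def2-TZVP, allowing 1.9 kcal/mol, as far as that span reaches from the median; the margin tells how well the one level can stand in for the other in this class, not how accurate either is. On this step: -44.5 kcal/mol plus 2.2 kcal/mol gives -42.3 kcal/mol; the value computed at ωB97M-V/def2-TZVP is -42.1 kcal/mol, a gap of 0.2 kcal/mol, inside the margin.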